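`N[C:4](N)=[NH+:9][CH-:8]N.C[CH2:3]C`

Two amino groups on C4, one amino group on C8 and two methyl groups on C3: these are the groups at the reacting atoms of `N[C:4](N)=[NH+:9][CH-:8]N.C[CH2:3]C>>C[CH:3](C)[CH:8](N)[NH:9][CH:4](N)N`. Sorted by what happens to the bonds, this step stands with steps that start from two molecules, from a public data set, recomputed alike, in which likewise a carbon-carbon bond forms, a carbon-hydrogen bond forms, a carbon-hydrogen bond breaks and a carbon-nitrogen double bond becomes a single bond. In the steps of one class the same bonds change and the same ones share an atom; the members have at most 10 non-hydrogen atoms.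

What are the two molecules? In `N[CH-:8][NH+:9]=[C:4](N)N` the atoms C4, N9 and C8 form an open chain. C4 is joined to N9 by a double bond, and N9 is joined to C8 by a single bond. N9 carries one hydrogen and the formal positive charge; C8 carries one hydrogen and the formal negative charge. The partner, `C[CH2:3]C`, is propane, and C3 is its central carbon, with H3 as one of its two hydrogens.

Which bonds change? C8-C3 forms, joining the two molecules through carbon. C3-H3 breaks and C4-H3 forms, giving the hydrogen from the central carbon of propane to the far end of the chain. C4-N9 drops to a single bond. At the saddle point, the reacting atoms C3, H3, C4, N9 and C8 form a ring of five atoms.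

What is new in `C[CH:3](C)[CH:8](N)[NH:9][CH:4](N)N`? It carries no formal charges. C8 now bears an isopropyl group, attached through C3, and C4 now bears the former H3.

Counted from the separated molecules: electronic energies, gas phase, geometries from B3LYP-D3(BJ)/def2-SVP throughout. -7.8 kcal/mol: by so much this step's barrier moves from B3LYP/def2-SVP, 31.6 kcal/mol, to B3LYP-D3(BJ)/def2-SVP, 23.8 kcal/mol. Of its class 78 steps are computed alike: for them that move has a median of -5.6 kcal/mol, and eight of ten lie between -7.5 kcal/mol and -4.2 kcal/mol: this step lies under the lower end of that span. For a next step of this class computed alike, add the class's median to its barrier at B3LYP/def2-SVP and allow 1.9 kcal/mol either way for the barrier at B3LYP-D3(BJ)/def2-SVP: the sum lay that near in eight of ten or more of the steps counted. This step itself: 31.6 kcal/mol at B3LYP/def2-SVP against 23.8 kcal/mol at B3LYP-D3(BJ)/def2-SVP, 7.8 kcal/mol apart; with the median added 26.0 kcal/mol, 2.2 kcal/mol apart: outside the allowance. This step is one of the 78 steps counted.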